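`O=[C:4]=[C:8](Cl)Cl.FC(F)C[C:5]#[CH:2]`

C8 and C4 of `O=[C:4]=[C:8](Cl)Cl` each have to take a new bond to a carbon of `FC(F)C[C:5]#[CH:2]`, and C5 and C2 are the two carbons on offer. C8 bears two chlorine atoms, C4 bears the oxygen, C5 bears the side chain with its two fluorine atoms, and C2 bears a hydrogen. On the unsubstituted carbon to carbonyl carbon path, drawn as `O=[C:4]=[C:8](Cl)Cl.FC(F)C[C:5]#[CH:2]>>O=[C:4]1[C:8](Cl)(Cl)[C:5](CC(F)F)=[CH:2]1`, C8-C5 forms and C4-C2 forms. On the substituted carbon to carbonyl carbon path, drawn as `O=[C:4]=[C:8](Cl)Cl.FC(F)C[C:5]#[CH:2]>>O=[C:4]1[C:8](Cl)(Cl)[CH:2]=[C:5]1CC(F)F`, C8-C2 forms and C4-C5 forms. On both paths C8-C4 drops to a single bond, and C2-C5, drawn triple in the starting molecule, is drawn double in each product. Each product is a four-membered ring, `O=[C:4]1[CH:2]=[C:5](CC(F)F)[C:8]1(Cl)Cl` on one side and `O=[C:4]1[C:5](CC(F)F)=[CH:2][C:8]1(Cl)Cl` on the other. The side chain stays on C5: next to C8 in one product, next to C4 in the other.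

Can the drawings alone tell the two pairings apart in energy? A sceptic asks for numbers here, and for a measure of them: charges are IAO charges and bond orders are Wiberg bond orders in the IAO basis, at B3LYP-D3(BJ)/def2-SVP. How far have the new bonds come when each path reaches its transition state? How high is each barrier? Which of the two new bonds has come further on each path?

Begin with the forming bonds, as the calculation has them: on average the two forming bonds stand at 28% of their change in bond order at the transition state of the unsubstituted carbon to carbonyl carbon path. The other pairing answers the same question: on average the two forming bonds stand at 34% of their change in bond order at the transition state of the substituted carbon to carbonyl carbon path. Where do these saddle points stand along their paths? The transition state is early in both paths.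

Heights come next, and they need a stated convention: here the level is ωB97M-V/def2-TZVP//B3LYP-D3(BJ)/def2-SVP in the gas phase, energies are told in electronic energy and a barrier is measured from the separated molecules, save where something else is named. What do the two barriers come to in the calculation? Going from the unsubstituted carbon to carbonyl carbon path to the substituted carbon to carbonyl carbon path raises the barrier in electronic energy above the separated molecules at ωB97M-V/def2-TZVP//B3LYP-D3(BJ)/def2-SVP in the gas phase by 3.7 kcal/mol, from 16.4 kcal/mol to 20.1 kcal/mol. For the verdict, the unsubstituted carbon to carbonyl carbon path is favoured over the substituted carbon to carbonyl carbon path, of the paths computed.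

What differs at the two transition states? A careful reader takes that one question at a time, starting from the new bonds. Which of them has come further on each path? At the transition state of the unsubstituted carbon to carbonyl carbon path, C8-C5 is less advanced than C4-C2. At the transition state of the substituted carbon to carbonyl carbon path, C8-C2 is less advanced than C4-C5. How evenly do the two new bonds move on each path? The synchronicity at the transition state of the substituted carbon to carbonyl carbon path, 0.42, is larger than that at the transition state of the unsubstituted carbon to carbonyl carbon path, 0.34.

Charge is the next thing to ask about, atom by atom. Does the carbonyl carbon differ between the paths? The charge on C4 at the transition state of the unsubstituted carbon to carbonyl carbon path, 0.31 e, and that at the transition state of the substituted carbon to carbonyl carbon path, 0.30 e, are about the same. And the carbon with the two chlorine atoms? The charge on C8 at the transition state of the substituted carbon to carbonyl carbon path, -0.18 e, is more positive than that at the transition state of the unsubstituted carbon to carbonyl carbon path, -0.22 e. What of the two carbons that start out in the triple bond? One path has -0.16 e on C2 at the transition state of the unsubstituted carbon to carbonyl carbon path and 0.11 e on C5. The other path has -0.08 e on C2 at the transition state of the substituted carbon to carbonyl carbon path and 0.03 e on C5.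

Two checks remain for the sceptic. What do the two products come to, measured against the starting molecules? The reaction energy in electronic energy between the separate, relaxed molecules of the two sides at ωB97M-V/def2-TZVP//B3LYP-D3(BJ)/def2-SVP in the gas phase on the substituted carbon to carbonyl carbon path, -55.0 kcal/mol, is higher than that on the unsubstituted carbon to carbonyl carbon path, -56.6 kcal/mol. And what does the comparison of barriers look like at the level of the geometries? The barrier in electronic energy above the separated molecules at B3LYP-D3(BJ)/def2-SVP in the gas phase on the unsubstituted carbon to carbonyl carbon path, 9.8 kcal/mol, is lower than that on the substituted carbon to carbonyl carbon path, 13.1 kcal/mol.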